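Start at the reactant end of the path and take nothing on trust except the drawing: `C=C/[CH:5]=[N+:3](/C)[O-:7].C/[CH:9]=[CH:2]/C(F)(F)F>>C=C[C@H:5]1[N:3](C)[O:7][C@@H:2](C(F)(F)F)[C@@H:9]1C`. Two separate molecules stand on the left. Check the one with the charges: C5 carries a hydrogen and a vinyl group and is double-bonded to N3; N3 is positive, holds a methyl group and is joined to O7; O7 is negative. Check the other: C9 and C2 share a double bond, C9 bears a methyl group and C2 bears the trifluoromethyl group.

The step drawn here, read from left to right, is a 1,3-dipolar cycloaddition of a nitrone to an alkene.

Now the right-hand side. Walk round the ring as drawn: C5, N3, O7, C2, C9 and back to C5, five atoms. Two of those links are absent on the left, so C5-C9 forms and O7-C2 forms. C5-N3 drops to a single bond, and so does C9-C2. The transition state in question is endo, with the methyl group on C9 as the reference group.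

A drawing carries no energies, and a number means nothing until its terms are fixed. Two things need fixing here. Unless something else is named, barriers are counted from the complex of the two partners and given in electronic energy, in the gas phase, at B3LYP-D3(BJ)/def2-SVP. Charges are IAO charges and bond orders are Wiberg bond orders in the IAO basis.

Look hard at the pairs that must bond, C5 with C9 and O7 with C2. How far apart do they stand close to the summit, how strong is each contact, and what does that position cost? In the calculation, at 51% of the stretch of the path in which the bonds change, the electronic energy at B3LYP-D3(BJ)/def2-SVP in the gas phase is 18.1 kcal/mol above the complex of the two partners, with C5-C9 at 2.14 Å (bond order 0.41), O7-C2 at 2.04 Å (0.38).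

Is that point the summit itself, and where does the transition state lie? The transition state is reached at 52% of the stretch of the path in which the bonds change.

How high, then, is that transition state? The climb comes out as a barrier of 18.2 kcal/mol above the complex of the two partners, in electronic energy at B3LYP-D3(BJ)/def2-SVP in the gas phase. Beside it stands a barrier of 20.2 kcal/mol above the complex of the two partners, in electronic energy at ωB97M-V/def2-TZVP//B3LYP-D3(BJ)/def2-SVP in the gas phase.

Is this transition state early, then, or late? Judged by how far the bond changes have come at the transition state, 43% on average (under 40% early, over 60% late), the transition state is central; the per cent of the stretch says where it lies on the way, which is another measure. The path has a single stage.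

The inspection goes on, on the far side of the summit. What lengths and bond orders do C5-C9 and O7-C2 show there, and what is the energy? In the calculation, at 76% of the stretch of the path in which the bonds change, the electronic energy at B3LYP-D3(BJ)/def2-SVP in the gas phase is 10.0 kcal/mol above the complex of the two partners, with C5-C9 at 1.83 Å (bond order 0.75), O7-C2 at 1.82 Å (0.67).

Note that the point at 76% of that stretch is not the path's end: its energy stands 24.7 kcal/mol above the minimum at the product end of the path. The calculation gives a reaction energy of -14.7 kcal/mol between the minima at the two ends of the path, in electronic energy at B3LYP-D3(BJ)/def2-SVP in the gas phase.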